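Two bonds have to be made in `CC(=O)[C:7]#[N+:9][S-:2].[CH2:5]=[O:3]>>CC(=O)[C:7]1=[N:9][S:2][CH2:5][O:3]1`: C7-O3 and S2-C5. The drawing rewrites O3-C5 and C7-N9 as well. O3-C5, drawn double in the second molecule, drops to a single bond. C7-N9 is drawn triple on the left and double on the right.

Read the left side atom by atom. A chain runs from the acetyl group through C7 to N9 and on to S2, with a formal positive charge on N9 and a formal negative charge on S2. C7 is bonded to the acetyl carbon and to N9, and S2 is bonded to N9 alone. The other molecule has two heavy atoms, C5 and O3. Each of these goes to one end of the chain: O3 to C7, and C5 to S2. N9 takes no new bond as drawn and stays between C7 and S2.

The ring drawn on the right is five-membered. Going round it, the atoms read C7, N9, S2, C5, O3, and back to C7. On the right, C7 carries the acetyl group, O3 and N9, and C5 carries S2 and O3. The formal charges of the left side are gone on the right. As drawn, from left to right, this step is a 1,3-dipolar cycloaddition of a nitrile sulfide to a carbonyl group.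

The drawing leaves open what the path does between its two sides. For the energies along the way, unless something else is named, an energy here is an electronic energy at B3LYP-D3(BJ)/def2-SVP in the gas phase, and a barrier is counted from the complex of the two partners. For the bonds, by bond order is meant the Wiberg bond order in the IAO basis. Start with C7-O3 and S2-C5, the two bonds that the ring needs. 3% into the stretch of the path in which the bonds change, the electronic energy at B3LYP-D3(BJ)/def2-SVP in the gas phase stands at 2.1 kcal/mol above the complex of the two partners; C7-O3 is 2.47 Å long (bond order 0.05), S2-C5 is 2.87 Å long (0.13).

Where does the transition state lie? The transition state comes at 47% of the stretch of the path in which the bonds change. How high does it stand? The calculation gives a barrier in electronic energy above the complex of the two partners at B3LYP-D3(BJ)/def2-SVP in the gas phase that comes to 8.0 kcal/mol. Beside it stands a barrier in electronic energy above the complex of the two partners at ωB97M-V/def2-TZVP//B3LYP-D3(BJ)/def2-SVP in the gas phase that comes to 8.6 kcal/mol. How far have C7-O3 and S2-C5 come there, taken as a pair? The two forming bonds have made 33% of their change in bond order at the transition state, on average: by that measure (under 40% early, over 60% late) it is early; where it lies on the way, in per cent of the stretch, is another measure. Along the path the bonds change in one stage.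

The atoms to look at now are again C7 and O3, S2 and C5, the four that close the ring with N9. 99% into the stretch of the path in which the bonds change, the electronic energy at B3LYP-D3(BJ)/def2-SVP in the gas phase stands at 21.4 kcal/mol below the complex of the two partners; C7-O3 is 1.40 Å long (bond order 0.99), S2-C5 is 2.06 Å long (0.88). At 99% of that stretch the path is not yet at its end: the energy there lies 5.3 kcal/mol above the minimum at the product end of the path. The path has a reaction energy in electronic energy between the minima at the two ends of the path at B3LYP-D3(BJ)/def2-SVP in the gas phase that comes to -26.7 kcal/mol. With the geometries unchanged, a better level, ωB97M-V/def2-TZVP, gives this step a reaction energy of -36.9 kcal/mol.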